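I start from what the forecaster could see. It had the structures, the bonds that change, the level and the medium. It had no number of the calculation. I read the drawing the same way, before anything else.

The step as drawn is `NC(=O)[C@H]1C[C@H:3]2[CH:1]=[CH:7][C@@H:9]1[C:4](=O)[O:5]2>>O=[C:4]=[O:5].NC(=O)[C@H]1C[CH:3]=[CH:1][CH:7]=[CH:9]1`.

The step drawn here, read from left to right, is a retro-Diels-Alder loss of carbon dioxide from the bicyclic adduct of a 2-pyrone and an alkene.

I walk through the reactant atom by atom. C4 is a carbonyl carbon. It is joined to O5 and to C9. O5 is joined to C3, so C4 and O5 form a bridge between C9 and C3. C3 is joined to C1, C1 is double-bonded to C7, and C7 is joined to C9. The other way round from C3 runs a methylene group, then the ring carbon that bears the carboxamide group, and that carbon is joined to C9. The reactant holds a six-membered carbon ring.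

Now the changes in the drawing. Two bonds break: C9-C4 and C3-O5. C1-C3 rises to a double bond. C9-C7 rises to a double bond. C7-C1 drops to a single bond. O5-C4 rises to a double bond. The carboxamide group stays on its carbon.

Now the forecaster's reasoning. The forecaster argued that stretching C3-O5 should build positive allylic character across C3, C1 and C7. It reasoned that the carbon dioxide fragment should take up carboxylate-like charge and that oxygen should stabilise it well. The forecaster judged C9-C4 to be less helped by polarisation. It expected C3-O5 to be stretched more than C9-C4 at the saddle point. It guessed one length for each of the two bonds. The forecaster pictured the saddle point as central. It reasoned that the release of a small molecule with large geometric relaxation should keep it there. The forecaster reasoned that the barrier should follow from what bridged lactones do when they lose carbon dioxide, and it guessed one figure for this level.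

I turn to the calculation now. How high is the climb? The level is ωB97M-V/def2-TZVP//B3LYP-D3(BJ)/def2-SVP in the gas phase, the energies are given in electronic energy and a barrier is counted from the minimum at the reactant end of the path, unless something else is named. The calculation gives a barrier that comes to 37.4 kcal/mol above the minimum at the reactant end of the path, in electronic energy at ωB97M-V/def2-TZVP//B3LYP-D3(BJ)/def2-SVP in the gas phase. The blind forecast of 32.0 kcal/mol for the barrier in electronic energy above the minimum at the reactant end of the path at ωB97M-V/def2-TZVP//B3LYP-D3(BJ)/def2-SVP in the gas phase came out 5.4 kcal/mol too low.

I note the balance of the two ends as well. Next comes a -5.3 kcal/mol reaction energy between the minima at the two ends of the path, in electronic energy at ωB97M-V/def2-TZVP//B3LYP-D3(BJ)/def2-SVP in the gas phase.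

What does the crest look like? The optimised structure has a single imaginary frequency of 482i cm-1.

I take the carbon-carbon bond now. I begin with C9-C4 measuring 1.53 Å at the reactant end of the path. The crest has C9-C4 measuring 1.78 Å at the transition state. The forecast of 2.25 Å for C9-C4 came out 0.47 Å too long.

The carbon-oxygen bond is next. I begin with C3-O5 measuring 1.46 Å at the reactant end of the path. The crest has C3-O5 measuring 2.22 Å at the transition state. The forecast of 2.15 Å for C3-O5 came out 0.07 Å too short, which counts as a hit.

Lengths are one measure, and I want a second. By bond order is meant the Wiberg bond order in the IAO basis, by charge the IAO charge, at B3LYP-D3(BJ)/def2-SVP. What do the two breaking bonds look like at the crest? I read a C9-C4 bond order of 0.60 at the transition state and a C3-O5 bond order of 0.25. The ring around them has a C9-C7 bond order of 1.25, a C1-C3 bond order of 1.42 and a C7-C1 bond order of 1.46. The departing fragment has an O5-C4 bond order of 1.52.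

How far has each breaking bond come? C9-C4 stands at 36% of its change in bond order. C3-O5 stands at 72% of its change in bond order. On average the two breaking bonds stand at 54% of their change in bond order. The blind forecast that the transition state would be central holds: this is a central transition state.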